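`CC(C)[C:2](/[CH:8]=[N:5]/C)=[C:4](C)[CH3:6]>>CC(C)/[C:2](=[CH:8]/[NH:5]C)[C:4](C)=[CH2:6]`

`C/[N:5]=[CH:8]/[C:2]([N+](=O)[O-])=[C:4](C)[CH3:6]>>C[NH:5]/[CH:8]=[C:2](/[N+](=O)[O-])[C:4](C)=[CH2:6]`

The two reactions shown share their class: either one, taken from left to right as drawn, is a [1,5] sigmatropic shift of hydrogen from a methyl group, cis to the imine carbon and facing the lone pair of nitrogen, to the nitrogen of a 1-azadiene, giving a dienamine.

The single change between the two reactions is the group on C2: an isopropyl group in the isopropyl member, a nitro group in the nitro member. On the left-hand side of both stands an imine, with N5 double-bonded to C8. C8 is attached to C2 of an alkene, and the other alkene carbon, C4, bears the methyl carbon C6, which holds H6. On the right-hand side of both stands a dienamine, with the former H6 on N5 and C6 as a methylene end. The right-hand side has the new bond H6-N5, and H6-C6 is lost. C6-C4 rises to a double bond, and C2-C8 rises to a double bond. C8-N5 drops to a single bond, and C4-C2 drops to a single bond. The changed group sits on C2 on both sides of each reaction, so it stands on an atom of two of these bonds, C4-C2 and C2-C8. C2 is the middle atom of the five-atom chain from N5 to C6, two bonds from N5 and two bonds from C6, the atoms that hold H6 on the two sides.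

Right-hand side less left-hand side, taken between the reactant and the product, each at its lowest located minimum: that is either member's reaction energy; a difference of 1.0 kcal/mol or less is too close to call; above that, the lower reaction energy is the more negative or less positive one; only the medium changes; the reaction energies stay electronic and at B3LYP-D3(BJ)/def2-SVP; the structures of reactants and products were optimised once, in the gas phase, and both media use them. In the gas phase, 2.7 kcal/mol is computed as the reaction energy of the isopropyl member, -4.5 kcal/mol as that of the nitro member: a difference of 7.2 kcal/mol, and the nitro member lies lower. The isopropyl member's reaction energy in a conductor-like polarizable continuum model of toluene amounts to 2.4 kcal/mol, the nitro member's to -6.7 kcal/mol; the two differ by 9.1 kcal/mol, with the nitro member the lower. Run the nitro member's reaction forwards and the isopropyl member's backwards, on paper: the energy of that exchange is the nitro member's reaction energy less the isopropyl member's. The isopropyl member's reaction energy shifts by -0.3 kcal/mol between the gas phase and the conductor-like model of toluene; the nitro member's shifts by -2.2 kcal/mol; the difference reads -7.2 kcal/mol in the gas phase and -9.1 kcal/mol in the conductor-like model of toluene and so changes by 1.9 kcal/mol. For 146 counted pairs from 120 reactions of the class, a reaction energy shifts by 0.4 kcal/mol in the median, a difference by 0.5 kcal/mol (sizes only); eight in ten differences change by 0.9 kcal/mol at most; 95 pairs can be ranked in the gas phase, and in the conductor-like model of toluene the ranking is unchanged in 87, reversed in none and lost, as too close, in 8; this pair is one of the pairs counted for the class. If a pair is a new one of this class, take the difference in the conductor-like model of toluene to be its value in the gas phase: within 0.9 kcal/mol of that value eight times out of ten; the ranking is kept in 87 of 95 ranked pairs; here the difference is no steadier than a single reaction energy, whose median shift is 0.4 kcal/mol against 0.5 kcal/mol; agreement between the two settings is counted; the accuracy of the continuum model is a separate matter. Held against that rule, this pair's difference changes by 1.9 kcal/mol, outside the rule's 0.9 kcal/mol; in the gas phase as in the conductor-like model of toluene, the lower reaction energy belongs to the nitro member.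

How often such an estimate holds was counted on some computed cases of the class; for further cases it may hold less often.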